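`[CH:6]#[N+:1][CH2-:4].FC(F)(F)OC[C:9]#[CH:2]`

The bonds to be made are C6-C2 and C4-C9, in the reaction `[CH:6]#[N+:1][CH2-:4].FC(F)(F)OC[C:9]#[CH:2]>>FC(F)(F)OC[C:9]1=[CH:2][CH:6]=[N:1][CH2:4]1`. The step drawn here, read from left to right, is a 1,3-dipolar cycloaddition of a nitrile ylide to an alkyne. The nitrile ylide `[CH:6]#[N+:1][CH2-:4]` is a chain of three heavy atoms: C6 bears one hydrogen and is triple-bonded to N1, N1 carries the formal positive charge, and C4, a methylene end singly bonded to N1, carries the formal negative charge. The alkyne `[CH:2]#[C:9]COC(F)(F)F` has a terminal carbon, C2, with one hydrogen; its partner in the triple bond, C9, bears a methylene group whose oxygen holds a trifluoromethyl group. In the product `FC(F)(F)OC[C:9]1=[CH:2][CH:6]=[N:1][CH2:4]1`, which has no formal charges, C6-C2 and C4-C9 are the new bonds, and they close a five-membered ring of C9, C2, C6, N1 and C4. C6 joins C2, the two carbons with one hydrogen each, while C4 joins C9, the carbon with the side chain. No connection between two atoms is gone as drawn: C2-C9 is triple in the alkyne and double in the product, and N1 is triple-bonded to C6 in the ylide and double-bonded to it in the ring. C4 is the one ring atom with four single bonds, two of them to hydrogen. The energies are electronic, in the gas phase; one set of geometries, optimised at B3LYP-D3(BJ)/def2-SVP, serves both levels; each reaction energy is taken between the separate, relaxed molecules of the two sides. At M06-2X/def2-TZVP this step's reaction energy is -93.9 kcal/mol; at ωB97M-V/def2-TZVP it is -98.2 kcal/mol; that is a shift of -4.3 kcal/mol. Within the class, over 296 counted steps, the median shift is -4.8 kcal/mol, with eight of ten between -5.7 kcal/mol and -4.2 kcal/mol; this step is among those counted and lies inside that span. As to a further step of the class, the estimate of the reaction energy at ωB97M-V/def2-TZVP is the value at M06-2X/def2-TZVP less 4.8 kcal/mol; the margin is 0.9 kcal/mol, as far as that span reaches from the median; it is the shift's spread that the margin measures: how near either level comes to the true value is another matter. For this step the rule yields -93.9 kcal/mol less 4.8 kcal/mol, that is -98.7 kcal/mol; at ωB97M-V/def2-TZVP the calculation gives -98.2 kcal/mol; the difference, 0.5 kcal/mol, is inside the margin.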